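Which bonds, named by their atom labels, have to be made and broken in `C/[N+:7]([CH2-:4])=[CH:3]/[C:1](C)=O.CO/[CH:8]=[CH:5]/C>>CO[C@@H:8]1[CH2:4][N:7](C)[C@H:3]([C:1](C)=O)[C@H:5]1C`?

The step drawn here, read from left to right, is a 1,3-dipolar cycloaddition of an azomethine ylide to an alkene.

Two bonds form, C3-C5 and C4-C8, and C3-N7 and C5-C8 each drop to a single bond. No bond breaks as drawn.

What does the ylide bring? Its reacting ends are C3 and C4, joined through N7. N7 bears a methyl group and a formal positive charge and is double-bonded to C3. C3 bears one hydrogen and an acetyl group, attached through C1. C4 is a methylene end with a formal negative charge.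

What does the alkene bring? C8 bears a methoxy group and C5 a methyl group, and each has one hydrogen.

What is new in the product? A five-membered ring closes through N7, C3, C5, C8 and C4. The ring nitrogen N7 has no formal charge, and C3, C5 and C8 are stereocentres, each a ring carbon with its group and one hydrogen. C4 is now a ring methylene.

The geometries come from B3LYP-D3(BJ)/def2-SVP; the barriers, electronic energies in the gas phase, count from the separated molecules. The path computed for this step runs through the endo saddle point, though the exo one is lower in energy. Endo and exo go by the alkene's methyl group here, and not by its ether group. 12.0 kcal/mol at M06-2X/def2-TZVP, 11.5 kcal/mol at ωB97M-V/def2-TZVP: this step's barrier moves by -0.5 kcal/mol between the two. In its class 170 steps are computed alike, median move -0.3 kcal/mol; eight of ten moves range from -0.8 kcal/mol to +0.1 kcal/mol: this step lies inside that span. The class's median move, -0.3 kcal/mol, is slight, and the allowance is what counts; the ωB97M-V/def2-TZVP barrier of a next step computed alike is estimated from its M06-2X/def2-TZVP barrier by adding the class's median, and 0.5 kcal/mol is the allowance: eight of ten or more of the counted steps lay inside. Left as it stands, this step's 12.0 kcal/mol at M06-2X/def2-TZVP lies 0.5 kcal/mol from its barrier at ωB97M-V/def2-TZVP; the sum with the median is 11.7 kcal/mol, 0.2 kcal/mol the distance left: within the allowance. This step is itself among the 170 steps counted.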